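How do these two molecules come to make a ring, and how high is the barrier on the way?

Begin with the ring of atoms in which the bonds change, and read it off the reaction as drawn: `C[CH:3]=[N+:4]=[N-:2].COC[C:8]#[C:7]C>>COC[C:8]1=[C:7](C)[N:2]=[N:4][C@H:3]1C`. The reacting atoms are five. From `C[CH:3]=[N+:4]=[N-:2]` come C3, N4 and N2, a chain of three: C3 carries a methyl group and a hydrogen, N4 stands in the middle with the formal positive charge, and N2 is the terminal atom with the formal negative charge. From `COC[C:8]#[C:7]C` come C8 and C7, the two carbons of the triple bond: C8 bears the methoxymethyl group, C7 a methyl group.

As drawn, from left to right, this step is a 1,3-dipolar cycloaddition of a diazo compound to an alkyne.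

Now read across the arrow. Each end of the chain of three is joined to a carbon of the triple bond: two bonds form, C3-C8 and N2-C7. In the drawn ring, C7 is bonded to N2 and C8, C8 to C7 and C3, and C3 to C8 and N4, and N4 is bonded to N2, which closes the ring. C3-N4 drops to a single bond. C8-C7 is drawn triple on the left and double on the right. The other groups are untouched in the drawing: the methoxymethyl group stays on C8, the methyl group stays on C7, and C3 keeps its methyl group and its hydrogen. C3 comes out as a stereocentre in the drawn ring.

To follow these atoms along the path, two conventions come in. Energies are given in electronic energy at B3LYP-D3(BJ)/def2-SVP in the gas phase, unless something else is named, and a barrier is counted from the complex of the two partners. Further, by bond order is meant the Wiberg bond order in the IAO basis, by charge the IAO charge.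

Watch the pairs C3, C8 and N2, C7. 2% into the stretch of the path in which the bonds change, the electronic energy at B3LYP-D3(BJ)/def2-SVP in the gas phase stands at 9.8 kcal/mol above the complex of the two partners; C3-C8 is 2.64 Å long (bond order 0.06), N2-C7 is 2.65 Å long (0.05).

Where does the transition state lie? The transition state lies at 31% of the stretch of the path in which the bonds change.

How high is that saddle point? The calculation arrives at a barrier in electronic energy above the complex of the two partners at B3LYP-D3(BJ)/def2-SVP in the gas phase that comes to 16.9 kcal/mol. Beside it stands a barrier in electronic energy above the complex of the two partners at ωB97M-V/def2-TZVP//B3LYP-D3(BJ)/def2-SVP in the gas phase that comes to 17.7 kcal/mol.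

How far have the two forming bonds come there? The two forming bonds have made 25% of their change in bond order at the transition state, on average: by that measure (under 40% early, over 60% late) it is early; where it lies on the way, in per cent of the stretch, is another measure.

The path has a single stage.

Now turn to C3-C8 and N2-C7 again. 99% into the stretch of the path in which the bonds change, the electronic energy at B3LYP-D3(BJ)/def2-SVP in the gas phase stands at 40.4 kcal/mol below the complex of the two partners; C3-C8 is 1.54 Å long (bond order 0.98), N2-C7 is 1.55 Å long (0.99).

The point at 99% of that stretch is not the path's end: its energy stands 9.2 kcal/mol above the minimum at the product end of the path. For the whole step the calculation finds a reaction energy in electronic energy between the minima at the two ends of the path at B3LYP-D3(BJ)/def2-SVP in the gas phase that comes to -49.6 kcal/mol.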